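In `COC[C:2](=[CH2:7])/[CH:6]=[CH:8]\[CH:9]=[CH:3]/[CH3:5]>>COC/[C:2]([CH3:7])=[CH:6]/[CH:8]=[CH:9]\[CH:3]=[CH2:5]`, C2 carries a methoxymethyl group and is doubly bonded to the methylene end C7, while C3, at the other end of the triene, carries the methyl carbon C5. The ether oxygen stands one carbon away from C2, and C7 bears no substituent. Between C5 and C7 the chain runs through C3, C9, C8, C6 and C2. As drawn, from left to right, this step is a [1,7]-sigmatropic hydrogen shift. H5 moves from one end of this chain to the other: H5-C5 breaks and H5-C7 forms. C5-C3, C9-C8 and C6-C2 each rise to a double bond, and C3-C9, C8-C6 and C2-C7 each drop to a single bond.

The forecaster reasoned that the hydrogen would cross the pi system antarafacially on a chain folded into a helical loop. It expected the cyclic array to keep the barrier beneath that of a homolytic or stepwise alternative, but it thought that the twist and the bending of the chain would cost some energy. The forecaster judged that a trisubstituted double bond at C2 would roughly offset the loss of the disubstituted one, and that conjugation length would stay the same. It expected the methoxymethyl group to be a weak perturbation, and it concluded that the step would be close to thermoneutral and slightly downhill.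

A convention comes first: energies are given in electronic energy at ωB97M-V/def2-TZVP//B3LYP-D3(BJ)/def2-SVP in the gas phase, unless something else is named, and a barrier is counted from the reactant at its lowest located minimum. On this convention the calculation finds a barrier in electronic energy above the reactant at its lowest located minimum at ωB97M-V/def2-TZVP//B3LYP-D3(BJ)/def2-SVP in the gas phase that comes to 25.4 kcal/mol. The blind forecast of 24.0 kcal/mol for the barrier in electronic energy above the reactant at its lowest located minimum at ωB97M-V/def2-TZVP//B3LYP-D3(BJ)/def2-SVP in the gas phase came out 1.4 kcal/mol too low, which counts as a hit.

Bare electronic energy is one of several ways of quoting this saddle point. With zero-point energy included, the saddle point stands at a barrier in electronic energy with zero-point energy above the reactant at its lowest located minimum at ωB97M-V/def2-TZVP//B3LYP-D3(BJ)/def2-SVP in the gas phase that comes to 22.6 kcal/mol. Enthalpy brings a barrier in enthalpy above the reactant at its lowest located minimum at ωB97M-V/def2-TZVP//B3LYP-D3(BJ)/def2-SVP in the gas phase that comes to 21.7 kcal/mol. The harmonic treatment of free energy yields a barrier in free energy (harmonic, 1 atm) above the reactant at its lowest located minimum at ωB97M-V/def2-TZVP//B3LYP-D3(BJ)/def2-SVP in the gas phase that comes to 24.3 kcal/mol. Treating the low modes after Grimme yields a barrier in free energy (low modes after Grimme, 1 atm) above the reactant at its lowest located minimum at ωB97M-V/def2-TZVP//B3LYP-D3(BJ)/def2-SVP in the gas phase that comes to 23.9 kcal/mol. The standard state of a free energy fixes the pressure of a gas, or the concentration of a dissolved species, at which each species is counted. The harmonic value on the concentration scale is a barrier in free energy (harmonic, 1 M) above the reactant at its lowest located minimum at ωB97M-V/def2-TZVP//B3LYP-D3(BJ)/def2-SVP in the gas phase that comes to 24.3 kcal/mol. Its counterpart with the low modes after Grimme is a barrier in free energy (low modes after Grimme, 1 M) above the reactant at its lowest located minimum at ωB97M-V/def2-TZVP//B3LYP-D3(BJ)/def2-SVP in the gas phase that comes to 23.9 kcal/mol.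

The count can also begin at the end of the path itself, which is a starting point of its own. That zero yields a barrier in electronic energy above the minimum at the reactant end of the path at ωB97M-V/def2-TZVP//B3LYP-D3(BJ)/def2-SVP in the gas phase that comes to 22.7 kcal/mol.

What remains is where the step leads. The path closes with a reaction energy in electronic energy between the minima at the two ends of the path at ωB97M-V/def2-TZVP//B3LYP-D3(BJ)/def2-SVP in the gas phase that comes to -0.7 kcal/mol. The geometry method assigns a reaction energy in electronic energy between the minima at the two ends of the path at B3LYP-D3(BJ)/def2-SVP in the gas phase that comes to -1.2 kcal/mol. The two sides as separate molecules show a reaction energy in electronic energy between the separate, relaxed molecules of the two sides at ωB97M-V/def2-TZVP//B3LYP-D3(BJ)/def2-SVP in the gas phase that comes to -3.7 kcal/mol. The blind forecast of -2.0 kcal/mol for the reaction energy in electronic energy between the separate, relaxed molecules of the two sides at ωB97M-V/def2-TZVP//B3LYP-D3(BJ)/def2-SVP in the gas phase came out 1.7 kcal/mol too high, which counts as a hit.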